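`CCC(=O)[C:3]1=[N:1][C@@H:7](C)[CH2:9]1>>CCC(=O)[C:3](/[N:1]=[CH:7]/C)=[CH2:9]`

`C[C@@H:7]1[CH2:9][C:3](c2c(F)c(F)c(F)c(F)c2F)=[N:1]1>>C/[CH:7]=[N:1]/[C:3](c1c(F)c(F)c(F)c(F)c1F)=[CH2:9]`

The two reactions drawn here belong to one class: read from left to right, each is a four-electron ring opening of a 1-azetine.

Handedness aside, the single change between the two structures is the group on C3. In the propanoyl member, a ketone carbonyl carbon sits directly on C3 and carries an ethyl chain on its other side. In the pentafluorophenyl member, a benzene ring is bonded to C3 through one ring carbon, and its other five ring carbons each hold a fluorine. The rest of the drawing is shared but for the opposite configurations at C7, and one description does for both. The hand drawn is arbitrary, since the two enantiomers of a given reactant open with the same barrier. Each reactant is a four-membered ring of three carbons and one nitrogen. Walking round it: C3 is double-bonded to N1, N1 is singly bonded to C7, C7 to C9, and C9 back to C3. C7 is a stereocentre as drawn, with a methyl group and a hydrogen on it; C9 is a methylene. C9-C7 breaks, and that opens the ring. C9-C3 rises to a double bond, N1-C7 rises to a double bond, and C3-N1 drops to a single bond. No new bond forms between atoms that were apart in the reactant. The varied group sits on C3, which is neither end of C9-C7 but is bonded to C9, one of its ends; C3 keeps all three of its neighbours. Each product is an open chain running C7, N1, C3, C9, with the methyl group still on C7, the varied group still on C3, and C9 now a terminal methylene.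

A gap is called only where it is larger than 1.0 kcal/mol; every barrier below is an electronic energy at B3LYP-D3(BJ)/def2-SVP; the zero of both barriers is the reactant at its lowest located minimum; one set of geometries, from the gas phase, serves both media. In the gas phase one finds a barrier of 31.0 kcal/mol for the propanoyl member and of 32.6 kcal/mol for the pentafluorophenyl member; between the two lies a gap of 1.6 kcal/mol, the propanoyl member being the lower. The barriers in a conductor-like polarizable continuum model of toluene are 30.8 kcal/mol for the propanoyl member and 32.7 kcal/mol for the pentafluorophenyl member, a gap of 1.9 kcal/mol with the propanoyl member as the lower. From the gas phase to the conductor-like model of toluene the propanoyl member's barrier moves by -0.2 kcal/mol and the pentafluorophenyl member's by +0.1 kcal/mol: the gap (the pentafluorophenyl member's barrier less the propanoyl member's) goes from +1.6 kcal/mol to +1.9 kcal/mol and so moves by 0.3 kcal/mol. With 399 pairs of 336 reactions of this class counted, barriers move by 0.2 kcal/mol in the median, gaps by 0.2 kcal/mol, each taken without its sign; in eight of ten pairs the gap moves by 0.5 kcal/mol at most; where the gap is called in the gas phase, in 266 pairs, the order holds in the conductor-like model of toluene in 256, turns in none and is too close to call in 10; this pair is among those counted. Should a further pair of this class come up, the gap in the gas phase stands for the gap in the conductor-like model of toluene, give or take 0.5 kcal/mol in eight cases of ten; the barriers themselves move no further in this class: 0.2 kcal/mol in the median against 0.2 kcal/mol; how true the continuum model is lies outside these numbers. The gap of this pair moves by 0.3 kcal/mol, which lies within the 0.5 kcal/mol that covers eight cases of ten; the order of the two holds, with the propanoyl member the lower in the gas phase as in the conductor-like model of toluene.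

How often such an estimate holds was counted on some computed cases of the class; for further cases it may hold less often.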